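`c1ccc([CH2:4]/[CH:6]=[CH:1]\[CH:8]=[CH2:9])cc1`

The bond to be made is H4-C9 and the bond to be broken is H4-C4, in the reaction `c1ccc([CH2:4]/[CH:6]=[CH:1]\[CH:8]=[CH2:9])cc1>>c1ccc(/[CH:4]=[CH:6]\[CH:1]=[CH:8]/[CH3:9])cc1`. The step drawn here, read from left to right, is a [1,5]-sigmatropic hydrogen shift. The reactant `[CH2:9]=[CH:8]/[CH:1]=[CH:6]\[CH2:4]c1ccccc1` is a neutral hydrocarbon: an open chain of five carbons, C4, C6, C1, C8 and C9, with a phenyl group on C4. C4 is a methylene carbon and bears the phenyl group, the hydrogen H4 and one further hydrogen. It is joined to C6 by a single bond. C6 and C1 share a double bond, drawn cis, with C4 and C8 on the same side of it. C1 and C8 are joined by a single bond, and C8 and C9 share the second double bond of the diene. C9 is a methylene end with two hydrogens, and C6, C1 and C8 each carry one hydrogen. The phenyl group stands on the carbon that gives up H4, and the chain carries no other substituent. H4 passes along the chain from C4 to C9: the H4-C4 bond breaks and the H4-C9 bond forms. C4-C6 rises to a double bond and C1-C8 rises to a double bond, while C6-C1 drops to a single bond and C8-C9 drops to a single bond. The product `[CH3:9]/[CH:8]=[CH:1]\[CH:6]=[CH:4]/c1ccccc1` is an isomer of the reactant. Its two double bonds lie between C4 and C6 and between C1 and C8, and both are drawn cis. C9 is now the carbon of a methyl group that includes H4, and C4 bears the phenyl group and one hydrogen. On geometries from B3LYP-D3(BJ)/def2-SVP throughout: electronic energies in the gas phase, with barriers from the reactant at its lowest located minimum. Between B3LYP/def2-SVP and B3LYP-D3(BJ)/def2-SVP this step's barrier moves by -2.9 kcal/mol: from 36.3 kcal/mol to 33.4 kcal/mol. That move has a median of -1.2 kcal/mol in its class (502 steps computed alike) and runs from -2.9 kcal/mol to +0.6 kcal/mol in eight of ten: this step lies at the lower edge of that span. In eight of ten or more of these steps the class's median, added to the barrier at B3LYP/def2-SVP, gave the barrier at B3LYP-D3(BJ)/def2-SVP to within 1.8 kcal/mol: on a next step of the class computed alike allow for that much. For this step too the sum came within the allowance: 35.1 kcal/mol, 1.7 kcal/mol from its barrier at B3LYP-D3(BJ)/def2-SVP.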